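How far can the median of a class stand in for one of its members? Here is a case to try it on, starting from the drawings alone.

The reactant is `C[C@H:5]([O:1]N)[C@@:3](C)(O)[NH2:2]` and the product is `C[C@@H:5]([NH2:2])[C@:3](C)(O)[O:1]N`. C5 and C3 are neighbours in the carbon chain. In the reactant C5 bears the aminooxy group through O1, and C3 bears the amino group N2 beside a hydroxyl group and a methyl group. In the product the two substituents have traded carbons. That asks for four changes: C5-N2 forms, C3-O1 forms, C5-O1 breaks and C3-N2 breaks. The reacting atoms C5, O1, C3 and N2 form a ring of four atoms at the transition state.

To what group of reactions does this swap belong, and over what are its statistics counted? What makes these reactions one class: C5-N2 and C3-O1 form, and C5-O1 and C3-N2 break; one reactant molecule; the RGD1 data set, computed anew at B3LYP-D3(BJ)/def2-SVP. Nothing else is shared by rule. The numbers of the class are counted over the 52 reactions of this class from the RGD1 data set that we have computed anew, each with a path of our own that joins its two ends.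

Geometry comes before energy. What does the saddle point look like across the class? For the new bond to nitrogen the statistics give a median C5-N2 length of 1.69 Å at the transition states of the class, with a 10th-percentile C5-N2 length of 1.56 Å. For the departing oxygen they give a 90th-percentile C5-O1 length of 2.44 Å.

What does that say for the present reaction, bond by bond? For the nitrogen arriving at C5, the class card's estimate of 1.69 Å for C5-N2 at the transition state, made without this reaction, came out exactly right. For the oxygen arriving at C3, the class card's estimate of 2.27 Å for C3-O1 at the transition state, made without this reaction, came out 0.10 Å too short. On the side of the oxygen leaving C5, the class card's estimate of 2.32 Å for C5-O1 at the transition state, made without this reaction, came out 0.12 Å too long. For the nitrogen leaving C3, the class card's estimate of 1.68 Å for C3-N2 at the transition state, made without this reaction, came out 0.08 Å too short. The optimised saddle point itself has lengths of 1.69 Å for C5-N2 and 2.37 Å for C3-O1 and 2.20 Å for C5-O1 and 1.76 Å for C3-N2 at the transition state. O1 hangs between its old carbon and its new one, and C5-O1 at the transition state, 2.20 Å, is shorter than C3-O1, 2.37 Å.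

Lengths of unlike bonds are awkward to set against one another, and bond orders serve here; the bond orders are of Wiberg's kind, in the IAO basis, at B3LYP-D3(BJ)/def2-SVP. Which of the oxygen's two bonds has changed further? By that yardstick, at the transition state, C5-O1 is further along than C3-O1. At C5, where one substituent replaces the other, C5-O1 is further along than C5-N2 at the transition state. Between the two new bonds, at the transition state, C5-N2 is further along than C3-O1. On the path as a whole, the transition state is central.

Now the energies, with the convention stated once: energies are given in electronic energy at ωB97M-V/def2-TZVP//B3LYP-D3(BJ)/def2-SVP in the gas phase, unless something else is named, and a barrier is counted from the minimum at the reactant end of the path. How high does the class sit? Its anchor is a median barrier of the class of 80.5 kcal/mol in electronic energy above the minimum at the reactant end of the path. The two ends of the path lie close in the statistics, with a median reaction energy of the class of 0.1 kcal/mol in electronic energy.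

How does that translate to this reaction? In the comparison, the class card's estimate of 80.3 kcal/mol for the barrier in electronic energy above the minimum at the reactant end of the path at ωB97M-V/def2-TZVP//B3LYP-D3(BJ)/def2-SVP in the gas phase, made without this reaction, came out 6.5 kcal/mol too low. How reliable is such a stand-in across the set? The test of the card on itself gives a mean absolute error of 4.8 kcal/mol for the card's own estimate of the barrier in electronic energy (the median of the other members), each member left out in turn, and for 31% of the members the left-out estimate lies within two kcal/mol of the calculated barrier.

What did the calculation find for this molecule on its own? Between reactant and product it gives a reaction energy of -2.5 kcal/mol in electronic energy between the minima at the two ends of the path at ωB97M-V/def2-TZVP//B3LYP-D3(BJ)/def2-SVP in the gas phase. The climb to the four-membered saddle point comes out as an 86.8 kcal/mol barrier in electronic energy above the minimum at the reactant end of the path at ωB97M-V/def2-TZVP//B3LYP-D3(BJ)/def2-SVP in the gas phase.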